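`FC(F)(F)[C:4]#[N+:8][S-:9].C/[N:6]=[CH:1]/CC(F)(F)F`

Two bonds to make, C4-N6 and S9-C1, and two to step down in order, C4-N8 and N6-C1, with none lost outright. The labelled reaction: `FC(F)(F)[C:4]#[N+:8][S-:9].C/[N:6]=[CH:1]/CC(F)(F)F>>C[N:6]1[C:4](C(F)(F)F)=[N:8][S:9][C@@H:1]1CC(F)(F)F`. The step drawn here, read from left to right, is a 1,3-dipolar cycloaddition of a nitrile sulfide to an imine.

On the left stands the nitrile sulfide `FC(F)(F)[C:4]#[N+:8][S-:9]`, a chain of C4, N8 and S9 with a trifluoromethyl group on C4. C4 and N8 share a triple bond, N8 carries the formal positive charge, and S9, the terminal atom, carries the formal negative one. Its partner is the imine `C/[N:6]=[CH:1]/CC(F)(F)F`, where N6 is doubly bonded to C1. N6 bears a methyl group; C1 bears one hydrogen and a trifluoroethyl group, attached through its methylene carbon.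

On the right stands one neutral molecule, `C[N:6]1[C:4](C(F)(F)F)=[N:8][S:9][C@@H:1]1CC(F)(F)F`, built on a five-membered ring that runs N6, C4, N8, S9, C1 and back to N6. C4-N6 forms between the nitrile carbon and the imine nitrogen. S9-C1 closes the ring from the other end of the dipole. C4-N8 drops to a double bond, the one double bond in the ring, and N6-C1 drops to a single bond. The formal charges are gone: S9 has two single bonds, to N8 and C1, and N6 has three, to its methyl group, C4 and C1. C1 now holds four different substituents, hydrogen, the trifluoroethyl group, S9 and N6, and the product is drawn with one defined configuration there.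

Both levels are run on one set of geometries, from B3LYP-D3(BJ)/def2-SVP; electronic energies in the gas phase are used throughout; by reaction energy is meant the difference between the separate, relaxed molecules of the two sides. The reaction energy of this step is -51.3 kcal/mol at M06-2X/def2-TZVP, -55.3 kcal/mol at ωB97M-V/def2-TZVP: the reaction energy shifts by -4.0 kcal/mol. For this class (69 counted steps), the median shift is -4.5 kcal/mol, with eight of ten between -5.3 kcal/mol and -3.7 kcal/mol; among those counted, this step lies inside that span. With a further step of this class in hand, take 4.5 kcal/mol off its reaction energy at M06-2X/def2-TZVP to estimate the one at ωB97M-V/def2-TZVP, allowing 0.8 kcal/mol, that span's farthest reach from its median; such a margin covers the move from one level to the other and says nothing of the error left at the second. Applied to this step, the rule turns -51.3 kcal/mol into -55.8 kcal/mol (less 4.5 kcal/mol); the value computed at ωB97M-V/def2-TZVP is -55.3 kcal/mol, 0.5 kcal/mol away, inside the margin.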